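In `Brc1ccc([C:6](=[CH2:7])[N-:2][N+:8]#[C:4]c2ccccc2)cc1>>Brc1ccc([C:6]2=[N:2][N:8]=[C:4](c3ccccc3)[CH2:7]2)cc1` nothing has to be broken, and one bond has to be made: C4-C7 forms. The reactant is an open chain that carries formal charges, the negative one on N2 and the positive one on N8. These two nitrogens are bonded to each other, and neither bears a hydrogen or a group of its own. N8 is triple-bonded to C4, and C4 bears an unsubstituted phenyl ring. On the other side of the chain, N2 is bonded to C6, and C6 is double-bonded to C7, a methylene end with two hydrogens. C6 bears a second benzene ring, and on that ring the bromine stands on the carbon opposite the one attached to C6. The two chain ends that must meet, C4 and C7, are separated by three atoms: N8, N2 and C6. In the same step, C6-C7 drops to a single bond, N2-C6 rises to a double bond, and C4-N8 drops to a double bond. The product is a neutral five-membered ring made up of C4, C7, C6, N2 and N8, in which C7 is a ring methylene between C4 and C6 and the formal charges are gone.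

34 reactions that we have computed ourselves make up a card (a summary in numbers, counted over reactions of one class) of this reaction's class: each is, as drawn, a 1,5-electrocyclisation of an N-vinyl nitrile imine; without exception they start from an N-vinyl nitrile imine with phenyl on the nitrile carbon and a group on the vinyl carbon that bears nitrogen. The setting: electronic energy, ωB97M-V/def2-TZVP//B3LYP-D3(BJ)/def2-SVP, the gas phase; a barrier is measured from the minimum at the reactant end of the path. From 11.8 kcal/mol to 14.4 kcal/mol run the middle eight tenths of the card's barriers; the median of all is 13.3 kcal/mol. The card's test on itself: each member is left out in turn and given the median of the others; the mean absolute error is 0.8 kcal/mol, and 91% of the estimates lie within two kcal/mol. Left out in its turn, this reaction is given 13.3 kcal/mol. The calculation on this reaction itself puts the barrier at 12.9 kcal/mol. This barrier lies inside the span in which eight of ten of the card's barriers lie. The estimate stands 0.4 kcal/mol too high, which is smaller than the 0.8 kcal/mol that the card errs by on the mean. At the saddle point, C4-C7: between 2.39 Å and 2.45 Å in eight of ten of the card's reactions, 2.41 Å by the card's estimate, 2.42 Å in the calculation.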